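In `C/[N:1]=[C:8](\c1ccncc1)[O:5][C:4](C)=O>>C[N:1]([C:8](c1ccncc1)=[O:5])[C:4](C)=O` one bond has to be made, N1-C4, and one has to be broken, O5-C4. The step drawn here, read from left to right, is a Mumm rearrangement. The reactant, `C/[N:1]=[C:8](/[O:5][C:4](C)=O)c1ccncc1`, is an open-chain molecule built around C8. This carbon carries three substituents: a pyridine ring, joined through the ring carbon opposite the ring nitrogen; O5, by a single bond; and N1, by a double bond. N1 bears a methyl group as its one other substituent and has no hydrogen. O5 links C8 to C4, the carbonyl carbon of an acetyl group, whose methyl group and carbonyl oxygen are the other two neighbours of C4. The reacting atoms form the chain N1, C8, O5, C4, in which N1 and C4 are joined through O5 and C8 alone. The carbonyl oxygen on C4 carries no label, and its double bond to C4 is drawn on both sides. The pyridine ring is drawn the same on both sides too. In the same step C8-O5 rises to a double bond and C8-N1 drops to a single bond. The product, `C[C:4](=O)[N:1](C)[C:8](=[O:5])c1ccncc1`, is an imide: the new N1-C4 bond gives N1 three carbon neighbours, namely the methyl carbon, C4 and C8, and C8 is now a carbonyl carbon with O5 as its oxygen. Reactant and product are isomers, each neutral as drawn. Barriers from the reactant at its lowest located minimum, in electronic energy, in the gas phase, on geometries optimised at B3LYP-D3(BJ)/def2-SVP. 17.4 kcal/mol at B3LYP-D3(BJ)/def2-SVP, 19.8 kcal/mol at ωB97M-V/def2-TZVP: this step's barrier moves by +2.4 kcal/mol between the two. In its class, 52 steps computed alike, the same change comes to +1.9 kcal/mol in the median and to between +0.8 kcal/mol and +2.8 kcal/mol in eight of ten: this step lies inside that span. A next step of this class computed alike: its barrier at B3LYP-D3(BJ)/def2-SVP plus the class's median, give or take 1.1 kcal/mol, is what to expect at ωB97M-V/def2-TZVP: it held in eight of ten or more of these steps. This step's own sum, 19.3 kcal/mol, misses its barrier at ωB97M-V/def2-TZVP by 0.5 kcal/mol: within the allowance; taken as it is, the barrier at B3LYP-D3(BJ)/def2-SVP misses that at ωB97M-V/def2-TZVP by 2.4 kcal/mol; this step is itself among the 52 steps counted.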